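The groups around the reacting atoms can be read straight off the drawing: `COC[N:2]([CH:8]=[O:6])[Si:3](C)(C)C>>COC/[N:2]=[CH:8]/[O:6][Si:3](C)(C)C`. As drawn, from left to right, this step is a 1,3-shift of a silyl group from nitrogen to oxygen. On the left stands `COC[N:2]([CH:8]=[O:6])[Si:3](C)(C)C`, a formamide. Its nitrogen, N2, bears three groups: a methoxymethyl group, a formyl group and a trimethylsilyl group. The formyl carbon C8 carries one hydrogen and is doubly bonded to the oxygen O6, which has no other partner. The silicon Si3 bears three methyl groups, and its fourth bond runs to N2. On the right stands `COC/[N:2]=[CH:8]/[O:6][Si:3](C)(C)C`, a silyl imidate, in which O6 has two partners, C8 and Si3. N2 has two neighbours there, the methylene carbon of the methoxymethyl group and C8. The new bond on the product side is Si3-O6. The bond that is gone is Si3-N2. In the same step, N2-C8 rises to a double bond and C8-O6 drops to a single bond. Neither side carries a formal charge. The two molecules hold the same atoms in a different arrangement, which makes them isomers. The energies are electronic, in the gas phase; both levels are run on one set of geometries, from B3LYP-D3(BJ)/def2-SVP; by reaction energy is meant the difference between the reactant and the product, each at its lowest located minimum. The reaction energy of this step is 7.7 kcal/mol at B3LYP-D3(BJ)/def2-SVP, 5.3 kcal/mol at B3LYP-D3(BJ)/def2-TZVP, a shift of -2.4 kcal/mol. Within the class, over 198 counted steps, the median shift is -1.7 kcal/mol and eight of ten fall between -2.3 kcal/mol and -1.5 kcal/mol; this step, one of those counted, lies under that span. As to a further step of the class, its reaction energy at B3LYP-D3(BJ)/def2-SVP less 1.7 kcal/mol stands for the one at B3LYP-D3(BJ)/def2-TZVP, allowing 0.6 kcal/mol (how far that span reaches from its median); it is the shift's spread that the margin measures: how near either level comes to the true value is another matter. This step by the rule: 7.7 kcal/mol less 1.7 kcal/mol comes to 6.0 kcal/mol; at B3LYP-D3(BJ)/def2-TZVP the calculation gives 5.3 kcal/mol; the difference, 0.7 kcal/mol, is outside the margin.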